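Which bonds change between which atoms in the step `COC(=O)[C:8]1=[C:3](C(C)=O)[C@H:5]2[CH:11]=[CH:1][C@@H:6]1[CH2:7][CH2:2]2>>COC(=O)[c:8]1[c:3](C(C)=O)[cH:5][cH:11][cH:1][cH:6]1.[CH2:7]=[CH2:2]`, and what sits at those atoms?

As drawn, from left to right, this step is a retro-Diels-Alder loss of an alkene from a bicyclooctadiene to an arene.

The double bond C3-C8 of the reactant carries an acetyl group on C3 and a methyl ester group on C8. Each of its carbons is joined to a bridgehead carbon, C3 to C5 and C8 to C6. Each bridgehead carries one hydrogen and is drawn as a stereocentre: C5 is bonded to C3, C11 and C2, and C6 to C8, C1 and C7. A second bridge between them is the double bond C1-C11, with one hydrogen on each of its carbons. The third bridge is a pair of methylene carbons, C2 and C7, bonded to each other and bearing nothing but hydrogen beyond that. Two bonds break, C5-C2 and C6-C7. The two differ as drawn: C5-C2 stands next to the carbon with the acetyl group, and C6-C7 next to the carbon with the ester group. C7-C2 rises to a double bond in ethene, `C=C`. C5-C3, C5-C11, C8-C6 and C6-C1 gain double-bond character. In `COC(=O)[c:8]1[cH:6][cH:1][cH:11][cH:5][c:3]1C(C)=O`, these four bonds, with C3-C8 and C1-C11, are the six bonds of one benzene ring, and that product has no stereocentre.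

Each barrier stands above the reactant at its lowest located minimum; every barrier here is an electronic energy at B3LYP-D3(BJ)/def2-SVP; the geometries are those optimised in the gas phase, and a solvent model enters by single-point energies on them.

This step's barrier is 28.9 kcal/mol in the gas phase and 28.5 kcal/mol in a conductor-like polarizable continuum model of acetonitrile: the change of medium shifts the barrier by -0.4 kcal/mol.

Among the steps counted for the class, 158 in all, eight of ten shifts lie from -1.2 kcal/mol to -0.1 kcal/mol, around a median of -0.7 kcal/mol; this step, itself counted, lies within that span.

Turning to a further step of this class, the estimate of the barrier in the conductor-like model of acetonitrile is the value in the gas phase less 0.7 kcal/mol, the margin being 0.6 kcal/mol (so far does the span reach from its median); no error of a continuum model is in that margin, only the spread of the shift; the margin of this class is larger than half of its median shift (0.6 kcal/mol against 0.7 kcal/mol): in eight of ten counted steps the barrier shifts the same way, by -1.2 kcal/mol at one end and -0.1 kcal/mol at the other.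

Carried out on this step, the rule gives 28.9 kcal/mol less 0.7 kcal/mol, that is 28.2 kcal/mol, while the conductor-like model of acetonitrile gives 28.5 kcal/mol, and that leaves 0.3 kcal/mol, inside the margin; the barrier in the gas phase, left as it is, lies 0.4 kcal/mol from the value computed in the conductor-like model of acetonitrile.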